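Look at what hangs on the reacting atoms in `C/[N:8]=[C:2](\C)[O:7][c:5]1cccc(-c2ccco2)c1>>C[N:8]([C:2](C)=[O:7])[c:5]1cccc(-c2ccco2)c1`. On the left, C2 carries a methyl group, a double bond to N8 and a single bond to O7. N8 carries a methyl group of its own and has no other partner besides C2. O7 bridges C2 and C5, and C5 is a carbon of an aryl ring. That ring bears one other substituent, a furan joined through the furan carbon next to the furan oxygen, and it stands meta to C5. None of the four labelled atoms carries a hydrogen, and no atom carries a formal charge on either side.

The left side is an aryl imidate and the right side is the isomeric amide: the same atoms, with nothing added and nothing lost. Set the two drawings side by side and the change is easy to spot. The methyl group on C2 stays there, and the methyl group on N8 stays there too. The furan and its link to the aryl ring are drawn alike on both sides. The aryl group, bound through C5, has moved from O7 to N8. O7 and N8 are both bonded to C2, so the aryl group travels between two neighbours of one carbon. On the right, N8 carries three carbons, namely C2, C5 and its methyl group, and O7 is now a carbonyl oxygen with C2 as its only partner. How high is the barrier for this one step?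

Each number in a solvent rests on single points at the gas-phase geometries, in electronic energy at B3LYP-D3(BJ)/def2-SVP, and is set against the gas phase; the barrier is counted from the minimum at the reactant end of the path; up to 0.5 kcal/mol counts as about the same. The calculation gives a barrier of 40.4 kcal/mol in the gas phase. The conductor-like model lowers the barrier by 2.2 kcal/mol in acetonitrile and lowers it by 1.2 kcal/mol in toluene. SMD lowers the barrier by 2.7 kcal/mol in acetonitrile and lowers it by 1.7 kcal/mol in toluene. For each solvent the two continuum models, the conductor-like one and SMD, give barriers within 0.5 kcal/mol of each other. Charges are IAO charges. The labelled atoms are C5, the aryl ring carbon that holds the oxygen on the left and the nitrogen on the right; O7, the oxygen; C2, the carbon bearing a methyl group; and N8, the nitrogen bearing the other methyl group: C5-N8 forms, C5-O7 breaks, O7-C2 rises to a double bond and C2-N8 drops to a single bond. Signs aside, the labelled atoms bear about as much charge at the transition state as at the reactant end of the path. Take 100 steps computed alike whose labelled atoms bear about as much charge, signs aside, at the transition state: acetonitrile in the conductor-like model lowers the barrier in 46 of them, leaves it about the same in 36 and raises it in 18; this step is among the 46 with the lower barrier; in SMD acetonitrile lowers this step's barrier.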